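What does a fluorine on the end of the diene do to its cycloaddition with an aldehyde?

Let us begin with what the drawings show. The hydrogen member is `[CH2:5]=[CH:2][CH:3]=[CH2:9].c1coc(C[CH:7]=[O:6])c1>>c1coc(C[C@@H:7]2[CH2:5][CH:2]=[CH:3][CH2:9][O:6]2)c1`, and the fluoro member is `F/[CH:9]=[CH:3]/[CH:2]=[CH2:5].c1coc(C[CH:7]=[O:6])c1>>F[C@H:9]1[CH:3]=[CH:2][CH2:5][C@@H:7](Cc2ccco2)[O:6]1`. In both, the aldehyde carbon C7 carries the furylmethyl group and is double-bonded to O6. Two bonds form, C5-C7 and C9-O6, and a six-membered ring closes as C7-O6, C2-C5 and C3-C9 drop to single bonds and C2-C3 rises to a double bond. The one change stands on C9, which bears a hydrogen in one member and a fluorine in its place in the other. The group therefore sits directly on an atom that gains a bond.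

What might a chemist guess from this alone? The forecaster reasoned that fluorine would pull electron density through the sigma framework and leave C9 more open to the oxygen. It expected the fluorine lone pairs to steady the positive character that should develop at C9. The forecaster argued that fluorine and the ring oxygen on one carbon would stabilise the product, and that part of this would reach the forming carbon-oxygen bond. Some loss of donor ability in the diene and a slight extra distortion cost were expected to count against this. The forecaster concluded that the stabilisation would outweigh these costs and that the fluoro member would have the lower barrier; it guessed a figure for the gap as well.

For the energies, unless something else is named, an energy here is an electronic energy at ωB97M-V/def2-TZVP on geometries from B3LYP-D3(BJ)/def2-SVP in the gas phase and a barrier is counted from the separated molecules. The blind forecast that the fluoro member would have the lower barrier holds: the barrier in electronic energy above the separated molecules at ωB97M-V/def2-TZVP//B3LYP-D3(BJ)/def2-SVP in the gas phase for the fluoro member, 19.6 kcal/mol, is lower than that for the hydrogen member, 23.2 kcal/mol. On the size of the difference, the blind forecast of 1.5 kcal/mol for the gap by which the fluoro member would lie below the other, both barriers taken in electronic energy above the separated molecules at ωB97M-V/def2-TZVP//B3LYP-D3(BJ)/def2-SVP in the gas phase, came out 2.1 kcal/mol too small. In the calculation, the barrier in electronic energy above the separated molecules at ωB97M-V/def2-TZVP//B3LYP-D3(BJ)/def2-SVP in the gas phase of the fluoro member lies 3.6 kcal/mol below that of the hydrogen member.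

Now to the transition states. The charges are IAO charges and the bond orders are of Wiberg's kind, in the IAO basis, at B3LYP-D3(BJ)/def2-SVP. Start at C9, the atom that carries the change: the charge on C9 at the transition state of the hydrogen member, -0.13 e, is more negative than that at the transition state of the fluoro member, 0.29 e. Its new partner comes next, and the calculation has O6 with a charge of -0.45 e at the transition state of the hydrogen member, beside O6 with a charge of -0.47 e at the transition state of the fluoro member.

How far have the forming bonds come? The two members are about the same in the C5-C7 distance, the C9-O6 distance, the charge on C5 and the charge on C7, all at the transition state. Between the two forming bonds, at the transition state of the fluoro member, C9-O6 is less advanced than C5-C7. Along the path, the transition state of the hydrogen member is central, and the transition state of the fluoro member is early.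

Where does the step end? The reaction energy in electronic energy between the separate, relaxed molecules of the two sides at ωB97M-V/def2-TZVP//B3LYP-D3(BJ)/def2-SVP in the gas phase for the fluoro member, -37.3 kcal/mol, is lower than that for the hydrogen member, -29.4 kcal/mol.

Finally, the barrier in electronic energy above the separated molecules at B3LYP-D3(BJ)/def2-SVP in the gas phase for the hydrogen member, 18.3 kcal/mol, is higher than that for the fluoro member, 14.9 kcal/mol.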